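Bonds to make, by label, in `C[C:9](C)=[S+:2][O-:3].C[C:7]#[C:5]Br>>C[C:9]1(C)[S:2][O:3][C:5](Br)=[C:7]1C`: C9-C7 and O3-C5. As drawn, from left to right, this step is a 1,3-dipolar cycloaddition of a sulfine (a thiocarbonyl oxide) to an alkyne. The sulfine `C[C:9](C)=[S+:2][O-:3]` has two methyl groups on C9, a double bond from C9 to S2, and O3 on S2, with the formal plus charge on S2 and the formal minus charge on O3. The alkyne `C[C:7]#[C:5]Br` has a methyl group on C7 and a bromine on C5, the two carbons joined by a triple bond. C9-S2 drops to a single bond, and C7-C5 drops to a double bond. The product `C[C:7]1=[C:5](Br)[O:3][S:2][C:9]1(C)C` carries no formal charge and has a five-membered ring running C9, S2, O3, C5, C7. In it C5 bears the bromine and O3 at one end of the C7-C5 double bond, and C7 bears its methyl group and C9 at the other. Each barrier stands above the separated molecules; the level is B3LYP-D3(BJ)/def2-SVP throughout, and the kind of energy is electronic; nothing was optimised in a solvent model: the gas-phase geometries are kept, and the energy in such a model is computed on them as they are. This step's barrier stands at 16.9 kcal/mol in the gas phase and at 18.1 kcal/mol in a conductor-like polarizable continuum model of toluene: the change of medium shifts the barrier by +1.2 kcal/mol. Among the steps counted for the class, 695 in all, the shifts centre on a median of +1.7 kcal/mol, with eight of ten inside +0.9 kcal/mol to +2.3 kcal/mol; this step, itself counted, lies within that span. Where a further step of this class comes in, the class's rule gives that step's barrier in the conductor-like model of toluene as the one in the gas phase plus 1.7 kcal/mol, the margin being 0.8 kcal/mol, the farthest that the span runs from its median; no error of a continuum model is in that margin, only the spread of the shift. With this step's own numbers the rule reads 16.9 kcal/mol plus 1.7 kcal/mol, or 18.6 kcal/mol; in the conductor-like model of toluene the calculation finds 18.1 kcal/mol; the gap, 0.5 kcal/mol, lies inside the margin; the barrier in the gas phase, left as it is, lies 1.2 kcal/mol from the value computed in the conductor-like model of toluene. A basis as small as def2-SVP describes oxidised sulfur poorly. B3LYP-D3(BJ)/def2-SVP puts this step's gas-phase barrier too low: on the same geometries ωB97M-V/def2-TZVP gives 26.4 kcal/mol.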